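Drawn as `CC(C)(C)C[CH2:5][c:6]1[n:1][o:7][c:4](=O)[o:3]1>>CC(C)(C)C[CH2:5][N:1]=[C:6]=[O:3].O=[C:4]=[O:7]`, the step starts from a ring carbon, C6, that carries the methylene carbon C5; another methylene links C5 to a tert-butyl group. The step drawn here, read from left to right, is a loss of carbon dioxide from a dioxazolone to an isocyanate (the Lossen type). The reactant `CC(C)(C)C[CH2:5][c:6]1[n:1][o:7][c:4](=O)[o:3]1` is a five-membered ring of two carbons, two oxygens and one nitrogen, with a single side chain. C6 is bonded to N1 and O3, N1 is bonded to O7, and C4 stands between O7 and O3 and bears a carbonyl oxygen that has no label. C5 bears two hydrogens; N1, C6 and C4 bear none. The product side holds two separate molecules. In the isocyanate `CC(C)(C)C[CH2:5][N:1]=[C:6]=[O:3]`, double bonds run from N1 through C6 to O3. Carbon dioxide `O=[C:4]=[O:7]` consists of C4 with O7 on one side and the carbonyl oxygen on the other. C5-N1 forms, the one new link between atoms that were apart. C5-C6 breaks, N1-O7 breaks and C4-O3 breaks. C6-O3 rises to a double bond, and O7-C4 rises to a double bond. One set of geometries, optimised at B3LYP-D3(BJ)/def2-SVP, serves both levels; each reaction energy is taken between the separate, relaxed molecules of the two sides; electronic energies in the gas phase are used throughout. This step's reaction energy reads -38.0 kcal/mol at B3LYP-D3(BJ)/def2-SVP and -34.7 kcal/mol at ωB97M-V/def2-TZVP, a shift of +3.3 kcal/mol. Within the class, over 256 counted steps, the same change of level shifts the reaction energy by +3.1 kcal/mol in the median, by +2.8 kcal/mol to +3.5 kcal/mol in eight of ten; among those counted, this step lies inside that span. Given a further step of the class, add 3.1 kcal/mol to the value at B3LYP-D3(BJ)/def2-SVP, and the result estimates that step's reaction energy at ωB97M-V/def2-TZVP, with a margin of 0.4 kcal/mol (how far that span reaches from its median); what the margin covers is the shift's spread among the counted steps, not the error of either level. For this step the rule yields -38.0 kcal/mol plus 3.1 kcal/mol, that is -34.9 kcal/mol; at ωB97M-V/def2-TZVP the calculation gives -34.7 kcal/mol; the two values lie 0.2 kcal/mol apart, inside the margin.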